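`O=[N+]([O-])c1ccc([C:5]#[N+:8][O-:2])cc1.C1[CH:3]=[CH:4]1`

The ring of five reacting atoms at the transition state of this step, C5, N8, O2, C4 and C3, comes from two partners, as the reaction shows: `O=[N+]([O-])c1ccc([C:5]#[N+:8][O-:2])cc1.C1[CH:3]=[CH:4]1>>O=[N+]([O-])c1ccc([C:5]2=[N:8][O:2][C@@H:4]3C[C@H:3]23)cc1`. Three of these atoms form a chain in the nitrile oxide `O=[N+]([O-])c1ccc([C:5]#[N+:8][O-:2])cc1`: carbon C5, nitrogen N8 and oxygen O2. As drawn, C5 is triply bonded to N8, N8 bears a formal positive charge, and O2, singly bonded to N8, bears a formal negative charge. C5 also carries a phenyl ring with a nitro group at the para position, and no bond of that aryl part changes in this step. The second partner is cyclopropene, `[CH:4]1=[CH:3]C1`, a three-membered ring closed by a methylene carbon that bears no label. Its alkene carbons, C3 and C4, share a double bond.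

The two ends of the chain, C5 and O2, meet these two alkene carbons: C5-C3 is a new bond and O2-C4 is a new bond, both in the same step. Two bonds form and no bond breaks. C3-C4 drops to a single bond. C5-N8 drops to a double bond. N8-O2 is drawn single on both sides. The product, `O=[N+]([O-])c1ccc([C:5]2=[N:8][O:2][C@@H:4]3C[C@H:3]23)cc1`, contains a five-membered ring of C5, N8, O2, C4 and C3, fused to the three-membered ring at C3-C4. The formal charges on N8 and O2 are gone from the drawing, and the aryl group stays on C5.

How high is the barrier to closing this ring? Energies are electronic, at B3LYP-D3(BJ)/def2-SVP; the barrier is counted from the complex of the two partners; each number in a solvent rests on single points at the gas-phase geometries and is set against the gas phase; 0.5 kcal/mol or less counts as about the same. The calculation assigns the step a barrier of 10.1 kcal/mol in the gas phase. For acetonitrile, the conductor-like model raises the barrier by 0.4 kcal/mol; SMD raises it by 0.6 kcal/mol: the first counts as about the same as in the gas phase. For toluene, the conductor-like model raises the barrier by 0.2 kcal/mol; SMD raises it by 0.6 kcal/mol: the first counts as about the same as in the gas phase. In the conductor-like model the barrier comes out about the same in acetonitrile and in toluene: 0.2 kcal/mol apart. By charge is meant the IAO charge. The labelled atoms are C5, N8 and O2 of the nitrile oxide chain and the alkene carbons C3 and C4 of cyclopropene, and at these atoms C5-C3 and O2-C4 form, C3-C4 drops to a single bond and C5-N8 drops to a double bond. At the transition state the labelled atoms bear 0.11 e less charge, signs aside, than at the reactant end of the path. Of every 100 steps computed alike whose labelled atoms bear over 0.10 e less charge, signs aside, at the transition state, acetonitrile in the conductor-like model lowers the barrier in 31, leaves it about the same in 35 and raises it in 34: this step is one of the 35 with about the same barrier; in SMD acetonitrile raises this step's barrier.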